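Which groups sit on or next to the reacting atoms? The step as drawn is `[cH:8]1[cH:1][n:11][n:10][cH:6][n:4]1.O=C(c1ccco1)[CH:5]=[CH2:9]>>O=C(c1ccco1)[C@@H:5]1[C@H:1]2[CH:8]=[N:4][C@H:6]([N:10]=[N:11]2)[CH2:9]1`.

The step drawn here, read from left to right, is a Diels-Alder reaction of an azine with an alkene.

What does the azine bring? The azine `[cH:8]1[cH:1][n:11][n:10][cH:6][n:4]1` is a six-membered ring of three carbon and three nitrogen atoms. Its reacting carbons are C1 and C6, and each carries one hydrogen. C1 has N11 and C8 as ring neighbours, with one hydrogen on C8 as well; C6 stands between N10 and N4, and N10 is bonded to N11.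

What does the alkene bring? In the alkene `O=C(c1ccco1)[CH:5]=[CH2:9]`, C9 is a methylene end. C5 carries one hydrogen and a ketone carbonyl group, and the carbon of that carbonyl group is bonded in turn to a furan ring, at the ring carbon next to the furan oxygen.

Which bonds are new? Two bonds form: C1-C5 and C6-C9. No bond breaks.

Which other bonds differ between the two sides as drawn? C5-C9 drops to a single bond. In the former azine ring, C1-N11, N10-C6, C8-C1 and C6-N4 drop to single bonds, while N11-N10 and C8-N4 rise to double bonds.

What stands on the product side? The product `O=C(c1ccco1)[C@@H:5]1[C@H:1]2[CH:8]=[N:4][C@H:6]([N:10]=[N:11]2)[CH2:9]1` is one bicyclic molecule with C1 and C6 as its bridgeheads, each carrying one hydrogen. Three bridges of two atoms join them: C8 and N4, N11 and N10, C5 and C9. The ketone carbonyl group stands on C5, which is bonded to bridgehead C1, and C9 is a methylene group bonded to bridgehead C6.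

The energies are electronic, in the gas phase; the geometries come from B3LYP-D3(BJ)/def2-SVP and stay the same at both levels; reaction energies are differences between the separate, relaxed molecules of the two sides. For this step the calculation gives a reaction energy of -5.9 kcal/mol at B3LYP/def2-SVP and of -14.7 kcal/mol at B3LYP-D3(BJ)/def2-SVP; the shift is -8.8 kcal/mol. In this class, with 586 steps counted, shifts run from -12.3 kcal/mol to -8.6 kcal/mol in eight cases of ten, with a median of -10.4 kcal/mol; this step, one of those counted, lies inside that span. Given a further step of the class, take 10.4 kcal/mol off its reaction energy at B3LYP/def2-SVP to estimate the one at B3LYP-D3(BJ)/def2-SVP, allowing 1.9 kcal/mol, that span's farthest reach from its median; it is the shift's spread that the margin measures: how near either level comes to the true value is another matter. On this step: -5.9 kcal/mol less 10.4 kcal/mol gives -16.3 kcal/mol, where B3LYP-D3(BJ)/def2-SVP gives -14.7 kcal/mol, a gap of 1.6 kcal/mol, inside the margin.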